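In `COC(=O)[N-:8][N+:9](C)=[CH2:7].CN(C)[CH:2]=[CH2:3]>>COC(=O)[N:8]1[N:9](C)[CH2:7][CH2:3][C@@H:2]1N(C)C`, which bonds have to be made and broken: what becomes of C7-C3, N8-C2, C7-N9 and C3-C2?

The step drawn here, read from left to right, is a 1,3-dipolar cycloaddition of an azomethine imine to an alkene.

What are the two molecules on the left? The dipole `[CH2:7]=[N+:9](C)[N-:8]C(=O)OC` is an open chain of three atoms, C7, N9 and N8. C7 is a methylene end, double-bonded to N9. N9 carries a methyl group and the formal positive charge. N8 carries the formal negative charge and a methoxycarbonyl group. The alkene `[CH2:3]=[CH:2]N(C)C` has its double bond between C2 and C3: C2 bears a dimethylamino group and one hydrogen, and C3 is a methylene end.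

What stands on the right? The product `COC(=O)N1[C@@H](N(C)C)CCN1C` is one neutral molecule with a five-membered ring of two nitrogens and three carbons.

Which bonds are new? C7-C3 forms between the two methylene ends. N8-C2 forms between the negatively charged nitrogen and the carbon with the dimethylamino group.

Which bonds are gone? C7-N9 drops to a single bond, and C3-C2 drops to a single bond. The formal charges on N8 and N9 are absent on the product side.

What is new at C2? The product is drawn with C2 as a stereocentre, its configuration given.

The energies are electronic, in the gas phase; one set of geometries, optimised at B3LYP-D3(BJ)/def2-SVP, serves both levels; by reaction energy is meant the difference between the separate, relaxed molecules of the two sides. The reaction energy of this step is -44.8 kcal/mol at B3LYP-D3(BJ)/def2-SVP, -35.5 kcal/mol at B3LYP-D3(BJ)/def2-TZVP, a shift of +9.3 kcal/mol. In this class, with 238 steps counted, the shift has its median at +8.8 kcal/mol; +8.0 kcal/mol to +10.1 kcal/mol holds eight of ten; this step, one of those counted, lies inside that span. For a further step in this class, the class's rule gives its reaction energy at B3LYP-D3(BJ)/def2-TZVP as the one at B3LYP-D3(BJ)/def2-SVP plus 8.8 kcal/mol, usually to within 1.3 kcal/mol (how far the span above reaches from its median); the margin is on the shift between the two levels alone, not on how accurate either level is. Applied to this step, the rule turns -44.8 kcal/mol into -36.0 kcal/mol (plus 8.8 kcal/mol), where B3LYP-D3(BJ)/def2-TZVP gives -35.5 kcal/mol, a gap of 0.5 kcal/mol, inside the margin.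

How often such an estimate holds was counted on some computed cases of the class; for further cases it may hold less often.

This step's reaction energy is better taken from ωB97M-V/def2-TZVP, which on the same geometries gives -47.1 kcal/mol.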